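`C[C@:4]1(c2ncco2)[CH:8]=[CH:6][O:9]1`

The bonds at stake are O9-C4, O9-C6, C8-C4 and C6-C8, all of them in this reaction: `C[C@:4]1(c2ncco2)[CH:8]=[CH:6][O:9]1>>C/[C:4](c1ncco1)=[CH:8]/[CH:6]=[O:9]`. As drawn, from left to right, this step is a four-electron ring opening of a 2H-oxete.

The reactant is a four-membered ring made of C4, C8, C6 and O9, with a double bond between C8 and C6 and a single bond from O9 to each of C4 and C6. C4 is the saturated ring carbon. It carries a methyl group and an oxazole ring, the oxazole joined through the carbon that lies between its nitrogen and its oxygen. With C8 and O9 that makes four different groups on C4, and it is drawn as the one stereocentre of the molecule. C8 and C6 each carry one hydrogen, and O9 has its two ring bonds and nothing else.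

O9-C4 breaks, and the four-membered ring opens there. O9-C6 rises to a double bond, C8-C4 rises to a double bond, and C6-C8 drops to a single bond. Both sides hold the same atoms, and the methyl group, the oxazole ring and the two hydrogens stay on the carbons that carried them.

The product is an open-chain aldehyde: C6 now bears its hydrogen and a carbonyl oxygen, O9, and the new double bond from C4 to C8 stands next to that carbonyl group. C4 has stopped being a stereocentre. Its double bond is drawn with a defined geometry, the oxazole ring on the side of C6 and the methyl group across from it.

Barriers from the reactant at its lowest located minimum, in electronic energy, in the gas phase, on geometries optimised at B3LYP-D3(BJ)/def2-SVP. At B3LYP-D3(BJ)/def2-SVP this step's barrier is 19.6 kcal/mol, at B3LYP-D3(BJ)/def2-TZVP 17.7 kcal/mol: a move by -1.9 kcal/mol. For that change the class's median is -1.8 kcal/mol over 206 steps computed alike; eight of ten lie between -2.4 kcal/mol and -1.3 kcal/mol; this step lies inside that span. A next step of this class computed alike: its barrier at B3LYP-D3(BJ)/def2-SVP plus the class's median, give or take 0.6 kcal/mol, is what to expect at B3LYP-D3(BJ)/def2-TZVP: it held in eight of ten or more of these steps. On this step itself 19.6 kcal/mol with the median added gives 17.8 kcal/mol, 0.1 kcal/mol from the 17.7 kcal/mol at B3LYP-D3(BJ)/def2-TZVP: within that allowance.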